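A: In `O=[S@:1]1[CH2:8][C:9](c2ccc(Br)cc2)=[CH:5][CH2:6][O:4]1>>O=[S:1]=[O:4].Brc1ccc([C:9](=[CH2:8])[CH:5]=[CH2:6])cc1` the bonds that have to break are C8-S1 and C6-O4, and no pair of atoms unbonded on the left ends up bonded on the right.

B: Then nothing is made at all?

A: Nothing new between separate atoms. C8-C9 rises to a double bond, C5-C6 rises to a double bond, and O4-S1 rises to a double bond. C9-C5 drops to a single bond.

B: What does the drawn ring hold, and what becomes of it?

A: It holds six atoms: S1, C8, C9, C5, C6 and O4. S1 leaves with both its oxygens, and C8, C9, C5 and C6 stay behind as an open chain with a double bond at each end. The bromophenyl group stays on C9.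

B: How do you class that?

A: As drawn, from left to right, this step is a retro-hetero-Diels-Alder loss of sulfur dioxide from a sultine to a diene.

B: Where was the geometry found?

A: The saddle point and the minima on both sides were optimised at B3LYP-D3(BJ)/def2-SVP. At the saddle point the reacting atoms form a ring of six atoms, and the shape is endo. The other two levels, B3LYP-D3(BJ)/def2-TZVP and M06-2X/def2-TZVP, are single points on those geometries.

B: What is open, then? How high is the barrier at each level, and does each change of level shift it the same way?

A: What follows is electronic energy at B3LYP-D3(BJ)/def2-SVP in the gas phase wherever nothing else is named, with each barrier counted from the reactant at its lowest located minimum. Start with the level that changes the basis set alone. Set against B3LYP-D3(BJ)/def2-SVP, B3LYP-D3(BJ)/def2-TZVP//B3LYP-D3(BJ)/def2-SVP lowers the barrier, counted from the reactant at its lowest located minimum, by 4.8 kcal/mol, both in electronic energy in the gas phase.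

B: And the remaining level?

A: Set against B3LYP-D3(BJ)/def2-SVP, M06-2X/def2-TZVP//B3LYP-D3(BJ)/def2-SVP raises the barrier, counted from the reactant at its lowest located minimum, by 5.0 kcal/mol, both in electronic energy in the gas phase.

B: What are the barriers themselves, taken in that order of levels?

A: The barrier in electronic energy above the reactant at its lowest located minimum in the gas phase, always with the saddle point and the minima on both sides as optimised at B3LYP-D3(BJ)/def2-SVP, comes to 18.8 kcal/mol at B3LYP-D3(BJ)/def2-SVP, 14.0 kcal/mol at B3LYP-D3(BJ)/def2-TZVP and 23.8 kcal/mol at M06-2X/def2-TZVP.

B: Now the two ends of the step, each as separate molecules. What separates the sultine from sulfur dioxide and the diene at each level?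

A: The calculation has a reaction energy in electronic energy between the separate, relaxed molecules of the two sides at B3LYP-D3(BJ)/def2-SVP in the gas phase that comes to 16.2 kcal/mol. Next comes a reaction energy in electronic energy between the separate, relaxed molecules of the two sides at B3LYP-D3(BJ)/def2-TZVP//B3LYP-D3(BJ)/def2-SVP in the gas phase that comes to 5.9 kcal/mol. Then comes a reaction energy in electronic energy between the separate, relaxed molecules of the two sides at M06-2X/def2-TZVP//B3LYP-D3(BJ)/def2-SVP in the gas phase that comes to 12.3 kcal/mol.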